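Anyone planning this ring closure starts from the same two bottles, and both paths here share them: the nitrone `C/[CH:1]=[N+:6](/C)[O-:2]` and the terminal alkyne `C1COC(C[C:5]#[CH:9])O1`. The nitrone carries a methyl group on C1, a methyl group on N6, and a negative charge on O2 against the positive charge on N6. The alkyne has a bare hydrogen on C9, and on C5 a methylene link to a dioxolane ring, a five-membered ring with two oxygens that comes through both paths unchanged.

Both paths join C1 and O2 to the two alkyne carbons, and N6 stays bonded to each of them. Two new bonds form, a ring of five atoms closes, C1-N6 drops to a single bond, and the triple bond C5-C9 ends as a double bond in the ring.

The fork is in the pairing: which alkyne carbon goes to which end of the nitrone. On the substituted carbon at carbon path, drawn as `C/[CH:1]=[N+:6](/C)[O-:2].C1COC(C[C:5]#[CH:9])O1>>C[C@H:1]1[N:6](C)[O:2][CH:9]=[C:5]1CC1OCCO1`, C1-C5 forms and O2-C9 forms. The product is `C[C@@H:1]1[C:5](CC2OCCO2)=[CH:9][O:2][N:6]1C`, with the side chain on the ring carbon joined to C1. On the substituted carbon at oxygen path, drawn as `C/[CH:1]=[N+:6](/C)[O-:2].C1COC(C[C:5]#[CH:9])O1>>C[C@@H:1]1[N:6](C)[O:2][C:5](CC2OCCO2)=[CH:9]1`, the pairing is swapped: C1-C9 forms and O2-C5 forms. The product is `C[C@H:1]1[CH:9]=[C:5](CC2OCCO2)[O:2][N:6]1C`, with the side chain on the ring carbon joined to O2.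

These two products are isomers, and a chemist has to plan around the pair of them. How long are the new bonds at each transition state? How high is each barrier above the shared starting pair? Where do the two transition states part ways in charge and in progress?

Follow the substituted carbon at carbon path to its transition state, where the reacting atoms form a ring of five atoms. The optimised structure has 2.21 Å for C1-C5 and 2.11 Å for O2-C9 at the transition state of the substituted carbon at carbon path. Now swap the pairing and go to the substituted carbon at oxygen path, again with a ring of five reacting atoms. Here the structure has 2.15 Å for C1-C9 and 2.17 Å for O2-C5 at the transition state of the substituted carbon at oxygen path.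

Next comes the height of each pass. Unless something else is named, barriers are counted from the separated molecules and given in electronic energy, in the gas phase, at ωB97M-V/def2-TZVP//B3LYP-D3(BJ)/def2-SVP. Setting the two paths side by side, from the substituted carbon at oxygen path to the substituted carbon at carbon path the barrier in electronic energy above the separated molecules at ωB97M-V/def2-TZVP//B3LYP-D3(BJ)/def2-SVP in the gas phase goes up by 2.0 kcal/mol, from 13.6 kcal/mol to 15.6 kcal/mol. The substituted carbon at oxygen path is favoured over the substituted carbon at carbon path, of the paths computed.

What tells the two transition states apart? Bond orders are Wiberg bond orders in the IAO basis and charges are IAO charges, at B3LYP-D3(BJ)/def2-SVP. Start at the carbon end of the nitrone: the charge on C1 at the transition state of the substituted carbon at oxygen path, -0.01 e, and that at the transition state of the substituted carbon at carbon path, -0.02 e, are about the same. At the oxygen end, the charge on O2 at the transition state of the substituted carbon at carbon path, -0.44 e, is more positive than that at the transition state of the substituted carbon at oxygen path, -0.47 e.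

Now the two alkyne carbons. The substituted carbon at carbon path has C5 with a charge of -0.10 e at the transition state of the substituted carbon at carbon path and C9 with a charge of -0.17 e. The substituted carbon at oxygen path has C5 with a charge of 0.02 e at the transition state of the substituted carbon at oxygen path and C9 with a charge of -0.28 e.

And how far have the new bonds come? The transition state is early in both paths. Taking the two new bonds of one path, C1-C5 and O2-C9 are about equally far along at the transition state of the substituted carbon at carbon path.

What about the two products once formed? The reaction energy in electronic energy between the separate, relaxed molecules of the two sides at ωB97M-V/def2-TZVP//B3LYP-D3(BJ)/def2-SVP in the gas phase on the substituted carbon at oxygen path, -50.1 kcal/mol, is lower than that on the substituted carbon at carbon path, -48.7 kcal/mol.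

For the reader who wants a second pair of barriers, the barrier in electronic energy above the separated molecules at B3LYP-D3(BJ)/def2-SVP in the gas phase on the substituted carbon at oxygen path, 7.1 kcal/mol, is lower than that on the substituted carbon at carbon path, 9.4 kcal/mol.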